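What is the barrier of the step below, and in which kind of energy and from which zero is it counted?

The ring of atoms in which the bonds change can be read off the reaction as drawn: `COC(=O)[C:3](C#N)=[N+:6]=[N-:2].COC[N:5]=[CH2:8]>>COC[N:5]1[N:2]=[N:6][C@@:3](C#N)(C(=O)OC)[CH2:8]1`. Five atoms make up this ring at the transition state: C3, N6 and N2 of the diazo compound, and N5 and C8 of the imine. As drawn, from left to right, this step is a 1,3-dipolar cycloaddition of a diazo compound to an imine. C3 carries the cyano group and the ester group, and N5 carries the methoxymethyl group. Two bonds form, C3-C8 and N2-N5. C3-N6 drops to a single bond, and so does C8-N5.

Four questions are open. How high is this saddle point? What happens to that number when the kind of energy changes? What happens to it when the zero moves? Where does the step end?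

The level is ωB97M-V/def2-TZVP//B3LYP-D3(BJ)/def2-SVP in the gas phase, the energies are given in electronic energy and a barrier is counted from the separated molecules, unless something else is named. The calculation gives the step a barrier of 23.3 kcal/mol in electronic energy above the separated molecules at ωB97M-V/def2-TZVP//B3LYP-D3(BJ)/def2-SVP in the gas phase.

This bare electronic value is the start of a ladder of energies. With the zero-point term included, the step has a barrier of 24.6 kcal/mol in electronic energy with zero-point energy above the separated molecules at ωB97M-V/def2-TZVP//B3LYP-D3(BJ)/def2-SVP in the gas phase. The next rung is the enthalpy, with a barrier of 23.9 kcal/mol in enthalpy above the separated molecules at ωB97M-V/def2-TZVP//B3LYP-D3(BJ)/def2-SVP in the gas phase. The free energy comes next, and its harmonic form assigns the step a barrier of 38.0 kcal/mol in free energy (harmonic, 1 atm) above the separated molecules at ωB97M-V/def2-TZVP//B3LYP-D3(BJ)/def2-SVP in the gas phase. The treatment of the low modes is a further choice, and the version after Grimme has a barrier of 38.6 kcal/mol in free energy (low modes after Grimme, 1 atm) above the separated molecules at ωB97M-V/def2-TZVP//B3LYP-D3(BJ)/def2-SVP in the gas phase.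

The standard state is the last choice on this ladder. The standard state of a free energy for dissolved species is the fixed reference concentration at which each of them is counted, a molar concentration in place of a gas pressure. The harmonic form then carries a barrier of 36.1 kcal/mol in free energy (harmonic, 1 M) above the separated molecules at ωB97M-V/def2-TZVP//B3LYP-D3(BJ)/def2-SVP in the gas phase. The version after Grimme carries a barrier of 36.8 kcal/mol in free energy (low modes after Grimme, 1 M) above the separated molecules at ωB97M-V/def2-TZVP//B3LYP-D3(BJ)/def2-SVP in the gas phase.

Every count up to here begins at the separated molecules. The two partners also form a complex at the reactant end of the path, and that minimum is a starting point of its own. Counted from there, the step has a barrier of 29.3 kcal/mol in electronic energy above the complex of the two partners at ωB97M-V/def2-TZVP//B3LYP-D3(BJ)/def2-SVP in the gas phase. The enthalpy count from the same minimum comes out as a barrier of 28.5 kcal/mol in enthalpy above the complex of the two partners at ωB97M-V/def2-TZVP//B3LYP-D3(BJ)/def2-SVP in the gas phase. The corresponding free-energy count, with low modes after Grimme, comes out as a barrier of 31.4 kcal/mol in free energy (low modes after Grimme, 1 M) above the complex of the two partners at ωB97M-V/def2-TZVP//B3LYP-D3(BJ)/def2-SVP in the gas phase.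

The step ends at the closed ring `COCN1C[C@](C#N)(C(=O)OC)N=N1`. The calculation assigns it a reaction energy of -16.1 kcal/mol in electronic energy between the minima at the two ends of the path at ωB97M-V/def2-TZVP//B3LYP-D3(BJ)/def2-SVP in the gas phase. The path also has a reaction energy of -10.1 kcal/mol in electronic energy between the minima at the two ends of the path at B3LYP-D3(BJ)/def2-SVP in the gas phase.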